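What has to be made and broken in `C[C:8]#[N+:9][S-:2].C[C:4](C)=[N:3]C(F)(F)F>>C[C:8]1=[N:9][S:2][N:3](C(F)(F)F)[C:4]1(C)C`? Start with the labels. On the left, C8 is bonded to N9 and N9 to S2, with a formal positive charge on N9 and a formal negative charge on S2, while C4 and N3 are joined in the second molecule. C8-C4 forms, and S2-N3 forms. C4-N3 drops to a single bond. C8-N9 is drawn triple on the left and double on the right. The trifluoromethyl group stays on N3, two methyl groups stay on C4, and one methyl group stays on C8. The drawn product holds a five-membered ring of C8, N9, S2, N3 and C4.

The step drawn here, read from left to right, is a 1,3-dipolar cycloaddition of a nitrile sulfide to an imine. This way round is computed here as a rival to the other one; whether partners of these two kinds take it in an experiment is not said here.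

Before any barrier is quoted, a sceptic asks where the structures come from. The saddle point and the minima on both sides were optimised at B3LYP-D3(BJ)/def2-SVP in gas phase. Every other level named below is a single point on those geometries. What has to be known, then? How high does the saddle point stand above the separated molecules, and how much of that figure belongs to the level chosen? Energies are given in electronic energy at B3LYP-D3(BJ)/def2-SVP in the gas phase, unless something else is named, and a barrier is counted from the separated molecules.

Take the differences ahead of the barriers, and begin with a change of basis set alone. In electronic energy in the gas phase, the change from B3LYP-D3(BJ)/def2-SVP to B3LYP-D3(BJ)/6-31G(d)//B3LYP-D3(BJ)/def2-SVP raises the barrier, counted from the separated molecules, by 1.3 kcal/mol. Now another functional and another basis set at once. In electronic energy in the gas phase, the change from B3LYP-D3(BJ)/def2-SVP to PBE0-D3(BJ)/def2-TZVP//B3LYP-D3(BJ)/def2-SVP raises the barrier, counted from the separated molecules, by 2.8 kcal/mol. And the remaining level, with a third functional and a fourth basis set? In electronic energy in the gas phase, the change from B3LYP-D3(BJ)/def2-SVP to ωB97X-D/6-311+G(d,p)//B3LYP-D3(BJ)/def2-SVP raises the barrier, counted from the separated molecules, by 7.3 kcal/mol.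

Those are differences only. What are the barriers themselves? On the geometries optimised at B3LYP-D3(BJ)/def2-SVP, the saddle point's and those of the minima on both sides, the barrier in electronic energy above the separated molecules in the gas phase comes to 12.4 kcal/mol at B3LYP-D3(BJ)/def2-SVP, 13.7 kcal/mol at B3LYP-D3(BJ)/6-31G(d), 15.2 kcal/mol at PBE0-D3(BJ)/def2-TZVP and 19.7 kcal/mol at ωB97X-D/6-311+G(d,p).

One question remains: where do the two ends of the path lie relative to each other, and how much of that figure belongs to the level? Taking the levels in the same order, the step has a -24.0 kcal/mol reaction energy in electronic energy between the separate, relaxed molecules of the two sides at B3LYP-D3(BJ)/def2-SVP in the gas phase. With the basis set alone changed, the calculation arrives at a -23.1 kcal/mol reaction energy in electronic energy between the separate, relaxed molecules of the two sides at B3LYP-D3(BJ)/6-31G(d)//B3LYP-D3(BJ)/def2-SVP in the gas phase. The next level brings a -29.9 kcal/mol reaction energy in electronic energy between the separate, relaxed molecules of the two sides at PBE0-D3(BJ)/def2-TZVP//B3LYP-D3(BJ)/def2-SVP in the gas phase. The remaining level gives a -25.5 kcal/mol reaction energy in electronic energy between the separate, relaxed molecules of the two sides at ωB97X-D/6-311+G(d,p)//B3LYP-D3(BJ)/def2-SVP in the gas phase.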